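`C[c:6]1c(=O)o[cH:3][cH:4][cH:2]1.CS[C:7]#[CH:1]>>CS[C:7]1=[CH:1][C@@H:3]2OC(=O)[C@@:6]1(C)[CH:2]=[CH:4]2`

`O=c1o[cH:3][cH:4][cH:2][c:6]1C(F)(F)F.CS[C:7]#[CH:1]>>CS[C:7]1=[CH:1][C@H:3]2OC(=O)[C@:6]1(C(F)(F)F)[CH:2]=[CH:4]2`

The two reactions shown share their class: either one, taken from left to right as drawn, is a Diels-Alder reaction of a 2-pyrone with an alkyne.

The one change between the two structures is the group on C6: the methyl member carries a methyl group there, the trifluoromethyl member a trifluoromethyl group. On the left-hand side of each reaction stand two molecules: a pyrone whose ring runs through C6, the carbonyl carbon, the ring oxygen, C3, C4 and C2, and a terminal alkyne with a methylthio group on C7 and a hydrogen on C1. On the right-hand side stands one molecule, a bicyclic lactone with a new all-carbon ring of six atoms. The bond changes are the same for both members. The right-hand side has two bonds that the left-hand side lacks: C6-C7 and C3-C1. C3 and C6 are now the bridgeheads, and the ester unit of the pyrone forms one of the bridges. As drawn, no bond is lost outright. C6-C2 drops to a single bond, C4-C3 drops to a single bond, C2-C4 rises to a double bond, and C7-C1, a triple bond on the left, drops to a double bond. The changed group stands on C6 on both sides, on an atom whose bonds change, at one end of the new bond C6-C7. On the right-hand side the ring neighbours of C6 are C7, C2 and the carbonyl carbon, and the other new bond, C3-C1, lies further off, across the ring.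

The level B3LYP-D3(BJ)/def2-SVP and the gas phase are common to the four reaction energies; structures are not part of the comparison: reactants and products are those of B3LYP-D3(BJ)/def2-SVP, and so are the harmonic frequencies; which member has the lower, that is the more negative, reaction energy is said only for differences above 1.0 kcal/mol; both reaction energies are defined alike: the difference between the separate, relaxed molecules of the two sides, with the left-hand side subtracted; the zero-point-corrected energy of a molecule is its electronic energy together with what its harmonic vibrations hold at absolute zero.

The methyl member has a reaction energy of -35.2 kcal/mol in electronic energy, the trifluoromethyl member one of -36.0 kcal/mol; the two differ by 0.8 kcal/mol: too close to call.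

The reaction energies in the zero-point-corrected energy are -31.1 kcal/mol (the methyl member) and -32.2 kcal/mol (the trifluoromethyl member): the trifluoromethyl member is lower in reaction energy by 1.1 kcal/mol.

Subtracting the methyl member's reaction energy from the trifluoromethyl member's gives the energy of a formal exchange: the trifluoromethyl member's reaction forwards, the methyl member's backwards.

On going from electronic energy to the zero-point-corrected energy the reaction energy of the methyl member shifts by +4.1 kcal/mol, the one of the trifluoromethyl member by +3.8 kcal/mol; the difference reads -0.8 kcal/mol in electronic energy and -1.1 kcal/mol in the zero-point-corrected energy and so changes by 0.3 kcal/mol.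

From 315 reactions of this class 533 pairs were formed and counted: the median shift of a reaction energy is 4.2 kcal/mol in size, the median change of a difference 0.2 kcal/mol; eight in ten differences change by 0.6 kcal/mol or less; of 414 pairs with a lower member in electronic energy, that member is still the lower in the zero-point-corrected energy in 393, the other one in none, and the call is too close in 21; this pair is one of the pairs counted for the class.

If a pair is a new one of this class, carry the difference in electronic energy over unchanged; eight times out of ten the difference in the zero-point-corrected energy lies within 0.6 kcal/mol of that; the lower member stays the lower in 393 of 414 pairs that can be ranked; for a single reaction energy the median shift is 4.2 kcal/mol: at least twice a difference's 0.2 kcal/mol; the 0.6 kcal/mol reflects how the differences scatter, not how accurate the harmonic treatment is.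

In this pair the difference changes by 0.3 kcal/mol, within the rule's 0.6 kcal/mol; and a ranking is possible in the zero-point-corrected energy (the trifluoromethyl member lower) but not in electronic energy.

How often such an estimate holds was counted on some computed cases of the class; for further cases it may hold less often.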